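`CC[N+:1](=[CH2:6])[O-:5].FC(F)(F)OC[C:9]#[CH:8]`

An ethyl group sits on N1 and only hydrogen on C6 in the reaction as drawn, `CC[N+:1](=[CH2:6])[O-:5].FC(F)(F)OC[C:9]#[CH:8]>>CC[N:1]1[CH2:6][C:9](COC(F)(F)F)=[CH:8][O:5]1`. Next to N1, which bears the formal positive charge, O5 carries the formal negative one. In the other molecule, C8 is the terminal alkyne carbon with its hydrogen, and C9 bears a methylene group that leads through an oxygen to a trifluoromethyl group. As drawn, from left to right, this step is a 1,3-dipolar cycloaddition of a nitrone to an alkyne. New bonds form at C6-C9 and O5-C8, while C6-N1 drops to a single bond and C8-C9 to a double bond. The atoms N1, C6, C9, C8 and O5 then make up the five-membered ring of the product.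

From these structures one would expect a barrier somewhat above those of additions to activated alkenes. The forecaster reasoned that no conjugating group on the alkyne would narrow the orbital gap, and it thought the bare nitrone carbon would help a bit. The forecaster reasoned that the strong alkyne pi bond and a second pi bond would be traded for two single bonds. It expected the step to run further downhill than the same addition to an alkene would.

For what follows, unless something else is named, an energy here is an electronic energy at ωB97M-V/def2-TZVP on geometries from B3LYP-D3(BJ)/def2-SVP in the gas phase and a barrier is counted from the separated molecules. At the transition state the reacting atoms form a ring of five atoms. The calculation arrives at a barrier that comes to 9.0 kcal/mol in electronic energy above the separated molecules at ωB97M-V/def2-TZVP//B3LYP-D3(BJ)/def2-SVP in the gas phase. The blind forecast of 17.5 kcal/mol for the barrier in electronic energy above the separated molecules at ωB97M-V/def2-TZVP//B3LYP-D3(BJ)/def2-SVP in the gas phase turned out 8.5 kcal/mol too high.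

The same saddle point carries other numbers. Zero-point energy comes first, with a barrier that comes to 10.3 kcal/mol in electronic energy with zero-point energy above the separated molecules at ωB97M-V/def2-TZVP//B3LYP-D3(BJ)/def2-SVP in the gas phase. Enthalpy is the next kind, and going from electronic energy to enthalpy at B3LYP-D3(BJ)/def2-SVP in the gas phase moves the barrier, counted from the separated molecules, by 0.7 kcal/mol: the two values count as about the same. The free energy of activation is the difference in Gibbs free energy between the transition state and the starting molecules, the quantity that enters a rate expression. The harmonic treatment yields a barrier that comes to 22.9 kcal/mol in free energy (harmonic, 1 atm) above the separated molecules at ωB97M-V/def2-TZVP//B3LYP-D3(BJ)/def2-SVP in the gas phase. Put as a shift, going from electronic energy to free energy (harmonic, 1 atm) at B3LYP-D3(BJ)/def2-SVP in the gas phase raises the barrier, counted from the separated molecules, by 13.9 kcal/mol. The separate treatment of low modes brings a barrier that comes to 23.8 kcal/mol in free energy (low modes after Grimme, 1 atm) above the separated molecules at ωB97M-V/def2-TZVP//B3LYP-D3(BJ)/def2-SVP in the gas phase. The change of standard state alone brings a barrier that comes to 21.0 kcal/mol in free energy (harmonic, 1 M) above the separated molecules at ωB97M-V/def2-TZVP//B3LYP-D3(BJ)/def2-SVP in the gas phase. With both treatments in place, the calculation reports a barrier that comes to 21.9 kcal/mol in free energy (low modes after Grimme, 1 M) above the separated molecules at ωB97M-V/def2-TZVP//B3LYP-D3(BJ)/def2-SVP in the gas phase.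

That leaves the product side. The path ends with a reaction energy of -47.4 kcal/mol in electronic energy between the minima at the two ends of the path at ωB97M-V/def2-TZVP//B3LYP-D3(BJ)/def2-SVP in the gas phase. The geometry level records a reaction energy of -45.7 kcal/mol in electronic energy between the minima at the two ends of the path at B3LYP-D3(BJ)/def2-SVP in the gas phase. The relaxed molecules show a reaction energy of -54.1 kcal/mol in electronic energy between the separate, relaxed molecules of the two sides at ωB97M-V/def2-TZVP//B3LYP-D3(BJ)/def2-SVP in the gas phase. The blind forecast of -36.0 kcal/mol for the reaction energy in electronic energy between the separate, relaxed molecules of the two sides at ωB97M-V/def2-TZVP//B3LYP-D3(BJ)/def2-SVP in the gas phase turned out 18.1 kcal/mol too high.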